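`C[C:8](=[O:3])[N:1](c1ccccc1Cl)[SiH3:7]`

The two bonds at issue, Si7-O3 and Si7-N1, stand in the labelled reaction `C[C:8](=[O:3])[N:1](c1ccccc1Cl)[SiH3:7]>>C/[C:8]([O:3][SiH3:7])=[N:1]\c1ccccc1Cl`. As drawn, from left to right, this step is a 1,3-shift of a silyl group from nitrogen to oxygen. The reactant `C[C:8](=[O:3])[N:1]([SiH3:7])c1ccccc1Cl` is an amide whose nitrogen N1 carries three groups: the carbonyl carbon C8, a silyl group and a phenyl ring. That ring bears a chlorine atom on the carbon next to the one bonded to N1. C8 carries a methyl group and is double-bonded to O3, which has no other partner. The silicon atom Si7 carries three hydrogens, and its fourth bond runs to N1. The product `C/[C:8](=[N:1]\c1ccccc1Cl)[O:3][SiH3:7]` is a silyl imidate, in which C8 bears the methyl group, a single bond to O3 and a double bond to N1. O3 is two-coordinate here, bonded to C8 and Si7. N1 is also two-coordinate, bonded to C8 and the ring carbon. Si7-O3 is the new bond and Si7-N1 is lost. Among the same atoms, N1-C8 rises to a double bond and C8-O3 drops to a single bond. Reaction energies are differences between the reactant and the product, each at its lowest located minimum; the energies are electronic, in the gas phase; only the level of the energy changes: the geometries are those of B3LYP-D3(BJ)/def2-SVP. This step's reaction energy reads 3.3 kcal/mol at B3LYP-D3(BJ)/def2-SVP and 1.2 kcal/mol at ωB97M-V/def2-TZVP, a shift of -2.1 kcal/mol. Over 198 counted steps of this class, the same change of level shifts the reaction energy by -1.7 kcal/mol in the median, by -2.9 kcal/mol to -1.3 kcal/mol in eight of ten; among those counted, this step lies inside that span. Given a further step of the class, its reaction energy at B3LYP-D3(BJ)/def2-SVP less 1.7 kcal/mol stands for the one at ωB97M-V/def2-TZVP, with a margin of 1.2 kcal/mol, that span's farthest reach from its median; what the margin covers is the shift's spread among the counted steps, not the error of either level. This step by the rule: 3.3 kcal/mol less 1.7 kcal/mol comes to 1.6 kcal/mol, where ωB97M-V/def2-TZVP gives 1.2 kcal/mol; 0.4 kcal/mol apart, inside the margin.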